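`C[CH2:4][OH:2].CC(C)[CH:5]=[O:1]`

Two bonds have to be made, C5-H4 and O1-H2, and two bonds have to be broken, C4-H4 and O2-H2. The partners are the alcohol `C[CH2:4][OH:2]` and the aldehyde `CC(C)[CH:5]=[O:1]`. In the alcohol, C4 carries H4 and the hydroxyl oxygen O2, which carries H2. In the aldehyde, C5 is the carbonyl carbon and O1 the carbonyl oxygen. H4 passes from carbon to carbon and H2 from oxygen to oxygen. As the two hydrogens leave the alcohol, C4-O2 rises to a double bond, and the product on that side is the aldehyde `CC=O`. As they arrive on the other partner, C5-O1 drops to a single bond, and the product there is the alcohol `CC(C)CO`. An aldehyde and a primary alcohol stand on each side of the arrow; only the carbon skeleton that holds each function has changed. The whole step reads `C[CH2:4][OH:2].CC(C)[CH:5]=[O:1]>>C[CH:4]=[O:2].CC(C)[CH2:5][OH:1]`.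

At the saddle point the reacting atoms form a ring of six atoms: C4, H4, C5, O1, H2 and O2. This saddle point and the minima on both sides were optimised at B3LYP-D3(BJ)/def2-SVP in the gas phase; every other level enters as a single point on those geometries.

Two questions are open. How high does the saddle point lie above the two separate molecules? And how far does that number depend on the level at which the energy is evaluated? A convention comes before any value: energies are given in electronic energy at B3LYP-D3(BJ)/def2-SVP in the gas phase, unless something else is named, and a barrier is counted from the separated molecules.

For the geometry's own level the calculation finds a barrier of 18.6 kcal/mol in electronic energy above the separated molecules at B3LYP-D3(BJ)/def2-SVP in the gas phase. The single point with the same name minus the dispersion term yields a barrier of 23.1 kcal/mol in electronic energy above the separated molecules at B3LYP/def2-SVP//B3LYP-D3(BJ)/def2-SVP in the gas phase. Next in the list of levels stands a barrier of 25.7 kcal/mol in electronic energy above the separated molecules at M06-2X/def2-TZVP//B3LYP-D3(BJ)/def2-SVP in the gas phase. The fourth evaluation comes out as a barrier of 27.1 kcal/mol in electronic energy above the separated molecules at ωB97M-V/def2-TZVP//B3LYP-D3(BJ)/def2-SVP in the gas phase.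

The reaction energies form a separate set. The optimisation level has a reaction energy of -1.5 kcal/mol in electronic energy between the separate, relaxed molecules of the two sides at B3LYP-D3(BJ)/def2-SVP in the gas phase. The three single points, in the same sequence of levels, give a reaction energy of -1.3 kcal/mol in electronic energy between the separate, relaxed molecules of the two sides at B3LYP/def2-SVP//B3LYP-D3(BJ)/def2-SVP in the gas phase, a reaction energy of -1.0 kcal/mol in electronic energy between the separate, relaxed molecules of the two sides at M06-2X/def2-TZVP//B3LYP-D3(BJ)/def2-SVP in the gas phase and a reaction energy of -1.0 kcal/mol in electronic energy between the separate, relaxed molecules of the two sides at ωB97M-V/def2-TZVP//B3LYP-D3(BJ)/def2-SVP in the gas phase.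

What remains is the distance of each barrier from that of the geometry's own level. For the first of the single points, in electronic energy in the gas phase, the change from B3LYP-D3(BJ)/def2-SVP to B3LYP/def2-SVP//B3LYP-D3(BJ)/def2-SVP raises the barrier, counted from the separated molecules, by 4.5 kcal/mol. For the second, in electronic energy in the gas phase, the change from B3LYP-D3(BJ)/def2-SVP to M06-2X/def2-TZVP//B3LYP-D3(BJ)/def2-SVP raises the barrier, counted from the separated molecules, by 7.2 kcal/mol. For the third, in electronic energy in the gas phase, the change from B3LYP-D3(BJ)/def2-SVP to ωB97M-V/def2-TZVP//B3LYP-D3(BJ)/def2-SVP raises the barrier, counted from the separated molecules, by 8.6 kcal/mol.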